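On seeing `O=[c:5]1[o:1][c:3](-c2ccc(Cc3ccccc3)cc2)[n:7][s:9]1>>O=[C:5]=[O:1].c1ccc(Cc2ccc([C:3]#[N+:7][S-:9])cc2)cc1`, the forecaster thought of a five-membered ring that would open and expel carbon dioxide. The step drawn here, read from left to right, is a loss of carbon dioxide from a 1,3,4-oxathiazol-2-one to a nitrile sulfide.

The ring of the reactant runs through O1, C3, N7, S9 and C5 in turn. C3 carries the aryl ring with its benzyl group, and C5 carries the exocyclic oxygen of the carbonyl. The drawing has C3-O1 and S9-C5 break, so C5 leaves with O1 as carbon dioxide while C3, N7 and S9 stay joined in the nitrile sulfide. On the product side C3-N7 is drawn as a triple bond and C5-O1 as a double bond. Nothing in the aryl ring or the benzyl group changes in the drawing.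

The forecaster reasoned that carbon dioxide would be a very stable fragment but that the other product would be a high-energy dipole. It inferred that the reaction energy should be uphill, and it expected a barrier to match. The forecaster argued that C3-O1 would be stretched appreciably as the ring carbonyl became carbon dioxide. It reasoned that S9-C5 would stretch further in absolute terms, since it pictured sulfur bonds as long to begin with. The forecaster judged that the transition state would be central after weighing the partial progress of both bonds against the uphill energy.

Three questions stand open at this point: how long the two breaking bonds are at the saddle point, how high it lies, and how far along the path it comes.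

The carbon-oxygen bond of the ring is the place to begin. The optimised structures have C3-O1 measuring 1.37 Å at the reactant end of the path and C3-O1 measuring 2.05 Å at the transition state. The forecast of 1.90 Å for C3-O1 is 0.15 Å shorter than the calculated value and counts as a hit. On the sulfur side of the ring, the structures have S9-C5 measuring 1.79 Å at the reactant end of the path and S9-C5 measuring 2.19 Å at the transition state. The forecast of 2.35 Å for S9-C5 is 0.16 Å longer than the calculated value. The guess that S9-C5 would stretch further does not hold: it remains the longer bond, but C3-O1 lengthens more. The saddle point on this path has a single imaginary frequency of 404i cm-1. In that motion, C3-O1 makes up 60% of the stretching of the two breaking bonds in the imaginary mode, and S9-C5 makes up 40% of the stretching of the two breaking bonds in the imaginary mode.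

The height of this saddle point comes next. The level is ωB97M-V/def2-TZVP//B3LYP-D3(BJ)/def2-SVP in the gas phase and the energies are given in electronic energy, unless something else is named; a barrier is counted from the minimum at the reactant end of the path. A continuum medium is one question to put to the barrier. Going from the gas phase to a conductor-like polarizable continuum model of acetonitrile at B3LYP-D3(BJ)/def2-SVP, in electronic energy, lowers the barrier, counted from the reactant at its lowest located minimum, by 1.2 kcal/mol. Going from the gas phase to the SMD (solvation model based on density) continuum model of acetonitrile at B3LYP-D3(BJ)/def2-SVP, in electronic energy, lowers the barrier, counted from the reactant at its lowest located minimum, by 1.6 kcal/mol. Going from the gas phase to a conductor-like polarizable continuum model of toluene at B3LYP-D3(BJ)/def2-SVP, in electronic energy, moves the barrier, counted from the reactant at its lowest located minimum, by 0.6 kcal/mol, which counts as about the same. Going from the gas phase to the SMD (solvation model based on density) continuum model of toluene at B3LYP-D3(BJ)/def2-SVP, in electronic energy, moves the barrier, counted from the reactant at its lowest located minimum, by 1.0 kcal/mol, which counts as about the same. The choice of functional and basis set is the other question. Keeping the structures of the saddle point and of the minima on both sides as B3LYP-D3(BJ)/def2-SVP gave them, the barrier in electronic energy above the minimum at the reactant end of the path in the gas phase is 33.5 kcal/mol at B3LYP-D3(BJ)/def2-SVP, 32.8 kcal/mol at B3LYP-D3(BJ)/def2-TZVP, 37.6 kcal/mol at M06-2X/6-311+G(d,p), 39.9 kcal/mol at M06-2X/def2-TZVP and 41.0 kcal/mol at ωB97M-V/def2-TZVP. The blind forecast of 32.0 kcal/mol for the barrier in electronic energy above the minimum at the reactant end of the path at ωB97M-V/def2-TZVP//B3LYP-D3(BJ)/def2-SVP in the gas phase lies 9.0 kcal/mol under the calculated value. The whole step comes out with a reaction energy in electronic energy between the minima at the two ends of the path at ωB97M-V/def2-TZVP//B3LYP-D3(BJ)/def2-SVP in the gas phase that comes to 17.2 kcal/mol.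

That leaves the position of the saddle point on the path, and here the bonds can be read through their orders and the atoms through their charges. Bond orders are Wiberg bond orders in the IAO basis and charges are IAO charges, at B3LYP-D3(BJ)/def2-SVP. The two breaking bonds stand at a bond order of 0.27 for C3-O1 at the transition state and a bond order of 0.53 for S9-C5. The two bonds that stay in the fragments stand at a bond order of 2.22 for C3-N7 and a bond order of 1.54 for C5-O1. On the atoms, the calculation assigns S9 with a charge of 0.35 e at the reactant end of the path and S9 with a charge of 0.11 e at the transition state. The carbonyl carbon appears as C5 with a charge of 0.37 e at the reactant end of the path and C5 with a charge of 0.51 e at the transition state. The ring oxygen appears as O1 with a charge of -0.30 e at the reactant end of the path and O1 with a charge of -0.44 e at the transition state.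

Progress along the two breaking bonds can then be stated directly. C3-O1 has covered 74% of the way to its product bond order, and S9-C5 has covered 50% of the way to its product bond order. The two breaking bonds have made 62% of their change in bond order on average, with a synchronicity of 0.80 at the transition state. C3-O1 is further along than S9-C5 at the transition state. The path has a single stage. The blind forecast that the transition state would be central does not hold: this is a late transition state.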